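`C/[N:8]=[C:7](\C(F)(F)F)[O:6][c:9]1ccc([N+](=O)[O-])cc1`

Draw the two starting materials side by side and the reacting core is identical. O6 carries the aryl ring through C9, C7 carries a trifluoromethyl group, and N8 carries a methyl group, with a double bond between C7 and N8. In the step the ring moves across: C9-N8 forms, C9-O6 breaks, O6-C7 rises to a double bond and C7-N8 drops to a single bond. The nitro member runs as `C/[N:8]=[C:7](\C(F)(F)F)[O:6][c:9]1ccc([N+](=O)[O-])cc1>>C[N:8]([C:7](C(F)(F)F)=[O:6])[c:9]1ccc([N+](=O)[O-])cc1`. The one change is on the ring: the group para to C9 is nitro in one member, `C/[N:8]=[C:7](/[O:6][c:9]1ccc([N+](=O)[O-])cc1)C(F)(F)F`, and acetoxy in the other, `C/[N:8]=[C:7](/[O:6][c:9]1ccc(OC(C)=O)cc1)C(F)(F)F`. That group sits on no atom that gains or loses a bond and on none next to one; it stands across the ring from C9.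

The forecaster reasoned that negative charge would build on the ring at C9 and, mistakenly, that the departing oxygen would leave as a phenoxide-like group, when in fact O6 parts from the ring and stays on C7 as the carbonyl oxygen. It reasoned that a para nitro group would spread that charge onto its own oxygens. The forecaster thought the acetoxy group would give weak help on both counts. The forecaster expected the nitro member to have the lower barrier and guessed a figure for the gap.

Unless something else is named, an energy here is an electronic energy at ωB97M-V/def2-TZVP on geometries from B3LYP-D3(BJ)/def2-SVP in the gas phase, and a barrier is counted from the reactant at its lowest located minimum. The blind forecast that the nitro member would have the lower barrier holds: the barrier in electronic energy above the reactant at its lowest located minimum at ωB97M-V/def2-TZVP//B3LYP-D3(BJ)/def2-SVP in the gas phase for the acetoxy member, 44.1 kcal/mol, is higher than that for the nitro member, 39.7 kcal/mol. As for the size of the gap, the blind forecast of 7.0 kcal/mol for the gap by which the nitro member would lie below the other, both barriers taken in electronic energy above the reactant at its lowest located minimum at ωB97M-V/def2-TZVP//B3LYP-D3(BJ)/def2-SVP in the gas phase, came out 2.6 kcal/mol too large. From the nitro member to the acetoxy member, the barrier in electronic energy above the reactant at its lowest located minimum at ωB97M-V/def2-TZVP//B3LYP-D3(BJ)/def2-SVP in the gas phase of the acetoxy member lies 4.4 kcal/mol above that of the nitro member.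

Next, the two transition states. Bond orders are Wiberg bond orders in the IAO basis and charges are IAO charges, at B3LYP-D3(BJ)/def2-SVP. The transition state is central in both members. The two bonds at C9 are the ones to ask about. Take the new bond. C9-N8 at the transition state of the nitro member, 1.82 Å, is shorter than that bond at the transition state of the acetoxy member, 1.93 Å. Now the old bond. C9-O6 at the transition state of the acetoxy member, 1.81 Å, is longer than that bond at the transition state of the nitro member, 1.69 Å. C9-O6 and C9-N8 are about equally far along at the transition state of the acetoxy member.

Three reacting atoms can be compared between the members. The charge on C9 at the transition state of the acetoxy member, 0.22 e, is more negative than that at the transition state of the nitro member, 0.26 e. Moving to O6, the charge on O6 at the transition state of the nitro member, -0.36 e, is more positive than that at the transition state of the acetoxy member, -0.39 e. At N8, the charge on N8 at the transition state of the acetoxy member, -0.23 e, is more negative than that at the transition state of the nitro member, -0.20 e.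

Both members end with the ring on N8 and O6 as a carbonyl oxygen on C7. Over the whole step, the reaction energy in electronic energy between the separate, relaxed molecules of the two sides at ωB97M-V/def2-TZVP//B3LYP-D3(BJ)/def2-SVP in the gas phase for the acetoxy member, -22.0 kcal/mol, is lower than that for the nitro member, -19.8 kcal/mol.

Does the C9-N8 distance at the transition state go along with the barrier here?

In this pair the lower barrier in electronic energy above the reactant at its lowest located minimum at ωB97M-V/def2-TZVP//B3LYP-D3(BJ)/def2-SVP in the gas phase goes with the shorter C9-N8 distance at the transition state.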